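Which bonds change in `C/[N:3]=[CH:9]/[CH:2]=[C:1](/C1CC1)[CH3:8]>>C[NH:3]/[CH:9]=[CH:2]\[C:1](C1CC1)=[CH2:8]`, and how high is the barrier of this step? The bonds to be made and broken are H8-N3, which forms, and H8-C8, which breaks. The step drawn here, read from left to right, is a [1,5] sigmatropic shift of hydrogen from a methyl group, cis to the imine carbon and facing the lone pair of nitrogen, to the nitrogen of a 1-azadiene, giving a dienamine. The reactant is an imine with a carbon-carbon double bond on its carbon: N3 bears a methyl group, trans to C2 across the double bond to C9, and C9 and C2 each bear one hydrogen. C1 carries a cyclopropyl group and the methyl group C8, one of whose three hydrogens is H8. In the same step, C9-N3 drops to a single bond, C2-C9 rises to a double bond, C1-C2 drops to a single bond and C8-C1 rises to a double bond. In the product, N3 bears the former H8, its methyl group and a single bond to C9; C8 is a methylene end on C1; and N3 and C1 stand cis across the new double bond between C2 and C9. The two barriers told here count from the reactant at its lowest located minimum; in this class one molecule passes through the saddle point; all at B3LYP-D3(BJ)/def2-SVP, geometries and harmonic frequencies too, as an ideal gas at 298.15 K and 1 atm. To reach a free energy of activation the electronic barrier is corrected for zero-point energy, for thermal enthalpy and, through minus the temperature times its change, for entropy. For this step the calculation gives 25.2 kcal/mol in electronic energy and 23.5 kcal/mol in free energy: its correction is -1.7 kcal/mol. 193 of this class's steps give a median correction of -1.8 kcal/mol; their middle four fifths span -2.2 kcal/mol to -1.2 kcal/mol; the step told here lies inside that range. On a further step of the class take 1.8 kcal/mol off the electronic barrier and keep a margin of 0.6 kcal/mol: that held in at least four of five counted steps. What the median correction gives here, 23.4 kcal/mol, misses the computed 23.5 kcal/mol by 0.1 kcal/mol: inside the margin.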